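Look at the reactant of the 4-nitrophenyl member, `O=[N+]([O-])c1ccc([C:6]2=[CH:2][C@H:5]3[O:4][C:9](=O)[C@:10]2(Cl)[CH:8]=[CH:1]3)cc1`, and find C10. That carbon carries a chlorine atom and three ring bonds, to C6, to C8 and to the carbonyl carbon C9. Now go across the molecule to C5. It carries one hydrogen and the ring oxygen O4, and O4 is tied to C9. These two atoms, with the carbonyl oxygen on C9, form an ester bridge between C5 and C10. The rest of the molecule is a six-membered carbon ring with two double bonds. One double bond joins C6 and C2, and the other joins C8 and C1.

What does the reaction do to this skeleton? Here it is as drawn: `O=[N+]([O-])c1ccc([C:6]2=[CH:2][C@H:5]3[O:4][C:9](=O)[C@:10]2(Cl)[CH:8]=[CH:1]3)cc1>>O=[C:9]=[O:4].O=[N+]([O-])c1ccc(-[c:6]2[c:10](Cl)[cH:8][cH:1][cH:5][cH:2]2)cc1`. Two bonds break, C10-C9 and C5-O4. O4-C9 rises to a double bond, and the bridge leaves as carbon dioxide. The six-membered ring stays behind as a benzene ring, with the chlorine still on C10. Each of the four members makes this change in one step, across one transition state, and the reacting atoms carry the same labels throughout.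

What changes from member to member? Only the group on C6. Besides the 4-nitrophenyl member you have the 2-thienyl member, `O=[C:9]1[O:4][C@H:5]2[CH:1]=[CH:8][C@:10]1(Cl)[C:6](c1cccs1)=[CH:2]2`, the tert-butyl member, `CC(C)(C)[C:6]1=[CH:2][C@H:5]2[CH:1]=[CH:8][C@:10]1(Cl)[C:9](=O)[O:4]2`, and the 4-methoxyphenyl member, `COc1ccc([C:6]2=[CH:2][C@@H:5]3[CH:1]=[CH:8][C@@:10]2(Cl)[C:9](=O)[O:4]3)cc1`. Where does that group sit? C6 is bonded directly to C10, one end of the breaking C10-C9 bond, and it stands two bonds away from C5 through C2. You can sort the groups by the atom that meets C6. In three members it is a ring carbon: two six-membered rings, with a nitro group or a methoxy group para to C6, and one five-membered ring holding sulfur. In the tert-butyl member it is a saturated carbon bearing three methyl groups.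

What would you expect from the drawn structures alone? The forecaster reasoned that C5 would take on positive character as C5-O4 stretched. It argued that the C2-C6 double bond would relay that character onto C6 and into the group there. The forecaster expected that the departing fragment would carry the negative end. The barrier should then depend on how well the group on C6 could feed electron density into this developing cation. The forecaster expected that the 4-methoxyphenyl member would have the lowest barrier, since its para oxygen should donate strongly. The forecaster judged that the 2-thienyl member would come second, with a ring that should donate well through its sulfur. The forecaster thought that the tert-butyl member would come third, since it could not conjugate and would help only weakly by induction. The forecaster expected that the 4-nitrophenyl member would have the highest barrier, since its group should withdraw density from C6.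

How high is the climb, then? You need the ground rules for the energies: barriers are counted from the reactant at its lowest located minimum; unless something else is named they are given in electronic energy, in the gas phase, at ωB97M-V/def2-TZVP//B3LYP-D3(BJ)/def2-SVP. The blind forecast that the barriers would rise in the order the 4-methoxyphenyl member, the 2-thienyl member, the tert-butyl member and the 4-nitrophenyl member stays open: the calculation does not settle it: in rising order of the barrier in electronic energy above the reactant at its lowest located minimum at ωB97M-V/def2-TZVP//B3LYP-D3(BJ)/def2-SVP in the gas phase: the 4-methoxyphenyl member, 17.5 kcal/mol, and the 4-nitrophenyl member, 17.7 kcal/mol, and the 2-thienyl member, 18.1 kcal/mol, and the tert-butyl member, 18.3 kcal/mol, about the same. The four barriers lie within a range of 0.8 kcal/mol between the lowest and the highest value of the barrier in electronic energy above the reactant at its lowest located minimum at ωB97M-V/def2-TZVP//B3LYP-D3(BJ)/def2-SVP in the gas phase in the series.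

Which other quantity moves from member to member? Take the reaction energy, the gap between the reactant and its two products. In rising order of the reaction energy in electronic energy between the separate, relaxed molecules of the two sides at ωB97M-V/def2-TZVP//B3LYP-D3(BJ)/def2-SVP in the gas phase: the 4-nitrophenyl member, -48.2 kcal/mol, and the 2-thienyl member, -47.5 kcal/mol, and the 4-methoxyphenyl member, -47.3 kcal/mol, about the same; the tert-butyl member, -45.1 kcal/mol.

Now step inside the transition state. You need one convention for that: by bond order is meant the Wiberg bond order in the IAO basis, at B3LYP-D3(BJ)/def2-SVP. The transition state is early in all four members. How much of the bond change has happened at that point? The two breaking bonds have made 39% of their change in bond order on average at the transition state of the 4-nitrophenyl member, and the two breaking bonds have made 38% of their change in bond order on average at the transition state of the 2-thienyl member. The two breaking bonds have made 40% of their change in bond order on average at the transition state of the tert-butyl member, and the two breaking bonds have made 38% of their change in bond order on average at the transition state of the 4-methoxyphenyl member.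

What do the distances look like there? Start with C10-C9 at 1.80 Å and C5-O4 at 1.88 Å at the transition state of the 4-nitrophenyl member. Then take C10-C9 at 1.78 Å and C5-O4 at 1.90 Å at the transition state of the 2-thienyl member. The remaining pair brings C10-C9 at 1.81 Å and C5-O4 at 1.89 Å at the transition state of the tert-butyl member, and C10-C9 at 1.77 Å and C5-O4 at 1.90 Å at the transition state of the 4-methoxyphenyl member.

How evenly do the two breaking bonds change? The calculation assigns a synchronicity of 0.79 at the transition state of the 4-nitrophenyl member and a synchronicity of 0.75 at the transition state of the 2-thienyl member. Beside these you can write a synchronicity of 0.80 at the transition state of the tert-butyl member and a synchronicity of 0.75 at the transition state of the 4-methoxyphenyl member.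

Which of the two breaking bonds has moved further in each member? At the transition state of the 4-nitrophenyl member, C10-C9 is less advanced than C5-O4, and C5-O4 is further along than C10-C9 at the transition state of the 2-thienyl member. At the transition state of the tert-butyl member, C10-C9 is less advanced than C5-O4, and at the transition state of the 4-methoxyphenyl member, C5-O4 is further along than C10-C9. Put percentages on two of these cases. C10-C9 has covered 28% of the way to its product bond order at the transition state of the 4-methoxyphenyl member, and C5-O4 has covered 47% of the way to its product bond order. For the other case, C10-C9 has covered 32% of the way to its product bond order at the transition state of the tert-butyl member, and C5-O4 has covered 48% of the way to its product bond order.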